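Note to self on this step: `C[C:6]([CH3:9])=[C:7](C)/[CH:4]=[N:3]/c1ccc(Cl)cc1>>C[C:6](=[CH2:9])/[C:7](C)=[CH:4]\[NH:3]c1ccc(Cl)cc1`. C9 is a methyl carbon on C6, and C6 carries a second methyl group. C7 carries a methyl group of its own and is bonded to C4, the imine carbon. N3 bears the chlorophenyl ring. Reading the two ends against each other: H9-N3 forms, H9-C9 breaks, C9-C6 rises to a double bond, C6-C7 drops to a single bond, C7-C4 rises to a double bond, and C4-N3 drops to a single bond.

The step drawn here, read from left to right, is a [1,5] sigmatropic shift of hydrogen from a methyl group, cis to the imine carbon and facing the lone pair of nitrogen, to the nitrogen of a 1-azadiene, giving a dienamine.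

The saddle point and the minima on both sides were optimised at B3LYP-D3(BJ)/def2-SVP, and every other level here is a single point on those geometries. Open questions for this one saddle point: how high is the barrier, how far does the number differ from level to level, and what separates the two ends of the step? For the energies, what follows is electronic energy at B3LYP-D3(BJ)/def2-SVP in the gas phase, with each barrier counted from the reactant at its lowest located minimum, wherever nothing else is named.

Shifts first. A change of basis set opens the list, and with B3LYP-D3(BJ)/def2-SVP as the reference, B3LYP-D3(BJ)/6-31G(d)//B3LYP-D3(BJ)/def2-SVP gives a barrier, counted from the reactant at its lowest located minimum, that is 3.7 kcal/mol higher, in electronic energy in the gas phase. The same basis set under the plain functional is next, and with B3LYP-D3(BJ)/def2-SVP as the reference, B3LYP/6-31G(d)//B3LYP-D3(BJ)/def2-SVP gives a barrier, counted from the reactant at its lowest located minimum, that is 4.5 kcal/mol higher, in electronic energy in the gas phase. Third in line is another functional on the basis set of the geometry's own level, and with B3LYP-D3(BJ)/def2-SVP as the reference, ωB97X-D/def2-SVP//B3LYP-D3(BJ)/def2-SVP gives a barrier, counted from the reactant at its lowest located minimum, that is 1.2 kcal/mol higher, in electronic energy in the gas phase. Two levels remain, and they share a basis set. For the first of the pair, with B3LYP-D3(BJ)/def2-SVP as the reference, M06-2X/def2-TZVP//B3LYP-D3(BJ)/def2-SVP gives a barrier, counted from the reactant at its lowest located minimum, that is 3.8 kcal/mol higher, in electronic energy in the gas phase. For the second, with B3LYP-D3(BJ)/def2-SVP as the reference, PBE0-D3(BJ)/def2-TZVP//B3LYP-D3(BJ)/def2-SVP moves the barrier, counted from the reactant at its lowest located minimum, by no more than 0.2 kcal/mol, in electronic energy in the gas phase: the two values count as about the same.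

Now the barriers themselves, in that same order, with the reference at the head. The step has a barrier of 26.5 kcal/mol above the reactant at its lowest located minimum, in electronic energy at B3LYP-D3(BJ)/def2-SVP in the gas phase. For the first level on the list, the calculation finds a barrier of 30.2 kcal/mol above the reactant at its lowest located minimum, in electronic energy at B3LYP-D3(BJ)/6-31G(d)//B3LYP-D3(BJ)/def2-SVP in the gas phase. Second comes a barrier of 31.0 kcal/mol above the reactant at its lowest located minimum, in electronic energy at B3LYP/6-31G(d)//B3LYP-D3(BJ)/def2-SVP in the gas phase. Third stands a barrier of 27.7 kcal/mol above the reactant at its lowest located minimum, in electronic energy at ωB97X-D/def2-SVP//B3LYP-D3(BJ)/def2-SVP in the gas phase. The pair with the shared basis set opens with a barrier of 30.3 kcal/mol above the reactant at its lowest located minimum, in electronic energy at M06-2X/def2-TZVP//B3LYP-D3(BJ)/def2-SVP in the gas phase. Its other member has a barrier of 26.7 kcal/mol above the reactant at its lowest located minimum, in electronic energy at PBE0-D3(BJ)/def2-TZVP//B3LYP-D3(BJ)/def2-SVP in the gas phase.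

What separates reactant and product, with the same minima and the same order of levels? The reference has a reaction energy that comes to 2.9 kcal/mol between the reactant and the product, each at its lowest located minimum, in electronic energy at B3LYP-D3(BJ)/def2-SVP in the gas phase. Then come a reaction energy that comes to 7.1 kcal/mol between the reactant and the product, each at its lowest located minimum, in electronic energy at B3LYP-D3(BJ)/6-31G(d)//B3LYP-D3(BJ)/def2-SVP in the gas phase and a reaction energy that comes to 7.7 kcal/mol between the reactant and the product, each at its lowest located minimum, in electronic energy at B3LYP/6-31G(d)//B3LYP-D3(BJ)/def2-SVP in the gas phase. Third on the list is a reaction energy that comes to 2.3 kcal/mol between the reactant and the product, each at its lowest located minimum, in electronic energy at ωB97X-D/def2-SVP//B3LYP-D3(BJ)/def2-SVP in the gas phase. The closing pair has a reaction energy that comes to 2.5 kcal/mol between the reactant and the product, each at its lowest located minimum, in electronic energy at M06-2X/def2-TZVP//B3LYP-D3(BJ)/def2-SVP in the gas phase and a reaction energy that comes to 3.3 kcal/mol between the reactant and the product, each at its lowest located minimum, in electronic energy at PBE0-D3(BJ)/def2-TZVP//B3LYP-D3(BJ)/def2-SVP in the gas phase.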